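`c1cccc([CH2:1][n:6]2[c:7]([n:2]nn2)-[c:8]2[cH:9]ccc3ccc[n:4][c:3]32)c1`

A tetrazole ring and a quinoline stand at the centre of this molecule, and one single bond, C7-C8, joins them, with C7 the lone carbon of the tetrazole and C8 a carbon of the quinoline's carbocyclic ring; a benzyl group on N6 carries the third ring system, a phenyl, through its methylene carbon: `c1cccc([CH2:1][n:6]2[c:7]([n:2]nn2)-[c:8]2[cH:9]ccc3ccc[n:4][c:3]32)c1`. N6 and N2 are the tetrazole atoms bonded to C7, while C3, the fusion carbon, and C9 are the quinoline atoms bonded to C8. The moving part is C7-C8, and the tetrazole and the quinoline rotate about it. The motion is a biaryl-type turn through the plane. Each end of that bond carries its pair of neighbours, and the drawing sets them opposite one another. Around C7-C8, C3 belongs to a fused ring, C9 bears a hydrogen, N6 bears a methylene carbon and N2 is bare. H1 sits on the methylene carbon, H9 on C9, and the ring nitrogen N4 stands one bond beyond C3. The origin of the structures and energies is a neural network potential named OrbMol v2. The drawing leaves several matters open. Which atoms pass which when the rings go through the plane? How far is the bond turned at each of the three points? Which contacts are the tightest along the way? Do the bond C7-C8 and the angle at C8 alter during the turn? What does the passage cost, and do the two minima lie level? Going through the plane brings N6 past C9 and N2 past C3. The twist about C7-C8 is about 55° before the turn, 0° in the transition state and about 85° after the turn. The dihedral angle N6-C7-C8-C3 measures 180° at the saddle. The contacts come next, one on each side of the tetrazole. Where N6 passes C9, the nearest approach is H1···H9 at 1.98 Å. At the saddle point, where N2 meets C3, N2···N4 is down to 2.74 Å. The bond and the angle read as follows. C7-C8 measures 1.48 Å in the transition structure, against 1.47 Å before the turn and 1.47 Å after the turn. The angle C7-C8-C9 is 119° before the turn, 121° at the saddle point and 121° after the turn. The potential aims to copy ωB97M-V in def2-TZVPD. The energies belong to the same three points. Barriers start from the first minimum, as gas-phase electronic energy. From the first minimum the molecule makes a climb of 12.8 kcal/mol to the saddle point. A single initial conformer lies behind the barrier. The second minimum sits 2.1 kcal/mol above the first. The second minimum faces a return barrier of 10.7 kcal/mol. Only this passage was computed, not the one that brings N6 past C3.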